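`c1ccc(C[C:7](Cc2ccccn2)=[O+:5][O-:8])nc1`

Start with what hangs on the reacting atoms. C7 carries two identical arms, each a methylene group joined to a pyridine ring at the ring carbon next to the ring nitrogen, and C7 bears no hydrogen. The step as drawn: `c1ccc(C[C:7](Cc2ccccn2)=[O+:5][O-:8])nc1>>c1ccc(C[C:7]2(Cc3ccccn3)[O:8][O:5]2)nc1`. The step drawn here, read from left to right, is a closure of a carbonyl oxide to a dioxirane.

In the reactant, C7 has three neighbours: the two methylene carbons and O5, to which it is drawn with a double bond. O5 is the central oxygen of the chain C7, O5, O8; it carries the formal positive charge and is bonded to C7 and O8 alone. O8 is the terminal oxygen, with the formal negative charge, and O5 is its one neighbour. Neither oxygen bears a hydrogen. The two formal charges sit on adjacent atoms and cancel, so the molecule as drawn is neutral overall. Each pyridine nitrogen stands three bonds from C7.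

One bond forms in this step: C7-O8, between the carbon and the terminal oxygen. C7-O5 drops to a single bond. The product `c1ccc(C[C:7]2(Cc3ccccn3)[O:8][O:5]2)nc1` has a new three-membered ring of C7, O5 and O8. C7 now has four single bonds, two of them to oxygen, and neither oxygen carries a formal charge.

Counted from the reactant at its lowest located minimum: electronic energies, gas phase, geometries from B3LYP-D3(BJ)/def2-SVP throughout. This step's barrier is 24.3 kcal/mol at B3LYP/def2-SVP and 24.6 kcal/mol at B3LYP-D3(BJ)/def2-SVP: it moves by +0.3 kcal/mol. Of its class 32 steps are computed alike: for them that move has a median of 0.0 kcal/mol, and eight of ten lie between -0.9 kcal/mol and +0.3 kcal/mol: this step lies at the upper edge of that span. In the median the class hardly moves, by 0.0 kcal/mol: what matters is the allowance; the B3LYP-D3(BJ)/def2-SVP barrier of a next step computed alike is estimated from its B3LYP/def2-SVP barrier by adding the class's median, and 0.9 kcal/mol is the allowance: in the class itself that held for eight of ten or more of the steps. If nothing is added, this step's barrier at B3LYP/def2-SVP is 0.3 kcal/mol off the one at B3LYP-D3(BJ)/def2-SVP; the sum with the median is 24.3 kcal/mol, 0.3 kcal/mol the distance left: within the allowance. This step is itself among the 32 steps counted.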